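Which bonds have to change, going by the labels in `c1(-c2c(c(oc2C)C)C(=O)O)[c:4]c(c(cc1)N(C1CCCCC1)CC)N(C(=O)Nc1cccc(C)c1)C[CH:5]=[CH2:1]>>c12[c:4](c(ccc1N(CC)C1CCCCC1)-c1c(C)oc(C)c1C(=O)O)[C@H:5](CN2C(Nc1cc(ccc1)C)=O)[CH2:1]`? The new bond is C5-C4. Nothing is drawn as breaking, while C1-C5 falls to a single bond. The step is an attack of an aryl radical on an allyl group that makes a five-membered ring.

What stands around the reacting atoms? C4 is a carbon of the benzene ring, drawn with an open valence and no hydrogen. Its two ring neighbours carry the furan ring and the urea nitrogen. That nitrogen bears the allyl group, whose inner alkene carbon is C5 and whose terminal methylene is C1. In the product, the unpaired electron is drawn on C1, outside the new ring, and C5 is a stereocentre.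

A sceptic asks for the lengths before any energy. How close are C4 and C5 in the transition structure, and how much has C1-C5 stretched there? A reference is needed for the second question: the alkene has a C1-C5 separation of 1.32 Å at the path's reactant end. The calculation places C5-C4 at 2.30 Å at the transition state, beside C1-C5 at 1.35 Å at the saddle point. For comparison, the new ring has a C5-C4 distance of 1.52 Å at the path's product end, with a C1-C5 separation of 1.48 Å in the path's last minimum.

Two energies remain to be known. On these, the scale is gas-phase free energy (1 atm, 298 K, low modes treated after Grimme), from the starting minimum. OrbMol v2 (a neural network potential) provided energies and geometries. How high is the climb to the transition state? The step has a barrier that comes to 3.2 kcal/mol. And where does the step finish? The calculation returns a reaction energy of -33.9 kcal/mol from the first minimum to the last. A single starting conformer underlies the barrier. The potential approximates ωB97M-V with def2-TZVPD.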